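Here is the drawing I start from: `C=C[N:6]=[N+:2]=[N-:4].C1COC([C:9]#[CH:7])O1>>C=C[n:6]1[n:2][n:4][cH:7][c:9]1C1OCCO1`. The forecaster thought this pair would react slowly and need heat.

The step drawn here, read from left to right, is a 1,3-dipolar cycloaddition of an azide to an alkyne.

Partner A is `C=C[N:6]=[N+:2]=[N-:4]`, which bears N2, N4 and N6, and partner B is `[CH:7]#[C:9]C1OCCO1`, which bears C7 and C9.

I read the structures before anything else. Partner A carries a vinyl group on N6. Partner B carries a five-membered dioxolane ring on C9. C7 is the alkyne end with the hydrogen. Two bonds form, N6-C9 and N4-C7. A new five-membered ring closes in the product, and the dioxolane ring stays as drawn. I commit to that reading and turn to the forecast.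

The forecaster reasoned that the vinyl group would extend conjugation into the azide. It thought this would stabilise partner A slightly and do little for the barrier. The forecaster judged the acetal carbon on C9 to be saturated and weakly withdrawing. That group should neither activate the triple bond strongly nor change the asynchrony much. It should also stand close to N6 and the vinyl group, and it should push the barrier up a little. The forecaster concluded that the barrier would lie somewhat above that of a plain alkyne.

Next came the saddle point. Both new bonds should be long and partly formed there. The forecaster expected N4-C7 to be the shorter one, since it mistook N4 for the more nucleophilic end, which in an azide is the substituted nitrogen, here N6, and since C7 should be the more accessible carbon. N6-C9 should be the longer one, encumbered by the vinyl group and the acetal. The forecaster judged that both bonds would stay well beyond their product lengths. It pictured substantial but incomplete rehybridization and called the transition state central.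

Now the calculation. It locates a saddle point with a single imaginary frequency of 385i cm-1. Along the path the bonds change in one stage.

I take N6-C9 now. The optimised structure has N6-C9 at 2.21 Å at the transition state. The forecast of 2.35 Å for N6-C9 was 0.14 Å too long, which counts as a hit.

I move to the other new bond. The same structure has N4-C7 at 2.15 Å. The forecast of 2.15 Å for N4-C7 was exactly right, which counts as a hit.

Where do these two bonds end up? The path closes with N6-C9 at 1.37 Å at the product end of the path and N4-C7 at 1.36 Å.

What does the imaginary mode do? Of the stretching of the two forming bonds in the imaginary mode, N6-C9 makes up 28%, and of the stretching of the two forming bonds in the imaginary mode, N4-C7 makes up 72%.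

How far have the bonds come? I fix the yardstick: by bond order is meant the Wiberg bond order in the IAO basis, by charge the IAO charge, at B3LYP-D3(BJ)/def2-SVP. The saddle point has a bond order of 0.25 for N6-C9 at the transition state and a bond order of 0.31 for N4-C7. Two bonds of the reacting frame show a bond order of 2.12 for N2-N4 and a bond order of 2.55 for C9-C7. N6-C9 stands at 20% of its change in bond order, and N4-C7 stands at 23% of its change in bond order. The two forming bonds have made 22% of their change in bond order on average. The blind forecast that the transition state would be central does not hold: the transition state is early.

I check the frontier orbitals next. The gap from the HOMO of partner A to the LUMO of partner B at B3LYP-D3(BJ)/def2-SVP, 7.2 eV, is larger than the gap from the HOMO of partner B to the LUMO of partner A at B3LYP-D3(BJ)/def2-SVP, 6.2 eV.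

Now the energies. Unless something else is named, an energy here is an electronic energy at ωB97M-V/def2-TZVP on geometries from B3LYP-D3(BJ)/def2-SVP in the gas phase and a barrier is counted from the complex of the two partners. The whole step comes to a reaction energy of -70.4 kcal/mol at ωB97M-V/def2-TZVP//B3LYP-D3(BJ)/def2-SVP in the gas phase, in electronic energy, between the minima at the two ends of the path.

Does a continuum of acetonitrile move the climb? The barrier, counted from the complex of the two partners, moves by 0.4 kcal/mol on the way from the gas phase into the SMD (solvation model based on density) continuum model of acetonitrile, at B3LYP-D3(BJ)/def2-SVP, in electronic energy: the two values count as about the same.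

And a continuum of toluene? The barrier, counted from the complex of the two partners, moves by 0.2 kcal/mol on the way from the gas phase into the SMD (solvation model based on density) continuum model of toluene, at B3LYP-D3(BJ)/def2-SVP, in electronic energy: the two values count as about the same.

I come to the height of the climb itself. Keeping the structures of the saddle point and of the minima on both sides as B3LYP-D3(BJ)/def2-SVP gave them, the barrier in electronic energy above the complex of the two partners in the gas phase is 16.5 kcal/mol at B3LYP-D3(BJ)/def2-SVP, 20.4 kcal/mol at M06-2X/6-31G(d), 15.9 kcal/mol at PBE0-D3(BJ)/def2-SVP, 21.7 kcal/mol at ωB97X-D/6-311+G(d,p) and 21.8 kcal/mol at ωB97M-V/def2-TZVP. The blind forecast of 26.0 kcal/mol for the barrier in electronic energy above the complex of the two partners at ωB97M-V/def2-TZVP//B3LYP-D3(BJ)/def2-SVP in the gas phase was 4.2 kcal/mol too high.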